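Read from the drawn structures, the case is a ring closure between two small partners. The first, `[CH:6]#[N+:1][CH2-:7]`, is a chain of three atoms: C6, a carbon with one hydrogen, is drawn with a triple bond to N1, which carries the formal positive charge, and N1 is bonded to the methylene end C7, which carries the formal negative charge. The second, `CO[C:9]#[C:2]C`, is an alkyne with two unlike ends. C9 bears a methoxy group through its oxygen, and C2 bears a methyl group.

In the product `CO[C:9]1=[C:2](C)[CH:6]=[N:1][CH2:7]1` the two ends of the three-atom chain are joined to the two alkyne carbons. C6-C2 forms on the methyl side and C7-C9 forms on the methoxy side, so a ring of five atoms closes. The bond C2-C9, drawn triple in the alkyne, drops to a double bond inside that ring. The formal charges on N1 and C7 are gone in the product as drawn, and C6 is now drawn with a double bond to N1.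

The saddle point of this step and the minima on either side of it were optimised at B3LYP-D3(BJ)/def2-SVP in the gas phase. All other levels discussed below are single points on those structures. Two questions are open. How high is the barrier at the level of the geometries? And what do the other levels give for the same stationary points?

A convention is needed before any energy is quoted: barriers are counted from the complex of the two partners; unless something else is named they are given in electronic energy, in the gas phase, at B3LYP-D3(BJ)/def2-SVP. For the approach of C6 to C2 and of C7 to C9, the optimisation itself yields a barrier of 13.5 kcal/mol in electronic energy above the complex of the two partners at B3LYP-D3(BJ)/def2-SVP in the gas phase.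

The remaining levels are taken by name, one after another. The calculation finds a barrier of 15.7 kcal/mol in electronic energy above the complex of the two partners at B3LYP/def2-SVP//B3LYP-D3(BJ)/def2-SVP in the gas phase. Next in the series stands a barrier of 14.1 kcal/mol in electronic energy above the complex of the two partners at B3LYP/6-31G(d)//B3LYP-D3(BJ)/def2-SVP in the gas phase. The single point that follows returns a barrier of 12.5 kcal/mol in electronic energy above the complex of the two partners at PBE0-D3(BJ)/def2-SVP//B3LYP-D3(BJ)/def2-SVP in the gas phase. Then comes a barrier of 15.0 kcal/mol in electronic energy above the complex of the two partners at ωB97X-D/6-311+G(d,p)//B3LYP-D3(BJ)/def2-SVP in the gas phase, and the series of barriers closes with a barrier of 13.9 kcal/mol in electronic energy above the complex of the two partners at ωB97M-V/def2-TZVP//B3LYP-D3(BJ)/def2-SVP in the gas phase.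

The reaction energies form a separate matter. For the level of the geometries the computed value is a reaction energy in electronic energy between the minima at the two ends of the path at B3LYP-D3(BJ)/def2-SVP in the gas phase that comes to -93.8 kcal/mol. Two of the single points may stand beside it: one has a reaction energy in electronic energy between the minima at the two ends of the path at PBE0-D3(BJ)/def2-SVP//B3LYP-D3(BJ)/def2-SVP in the gas phase that comes to -104.4 kcal/mol, the other a reaction energy in electronic energy between the minima at the two ends of the path at ωB97M-V/def2-TZVP//B3LYP-D3(BJ)/def2-SVP in the gas phase that comes to -99.0 kcal/mol.

What remains is each shift of the barrier against the level of the geometries, in the same order. In electronic energy in the gas phase, the change from B3LYP-D3(BJ)/def2-SVP to B3LYP/def2-SVP//B3LYP-D3(BJ)/def2-SVP raises the barrier, counted from the complex of the two partners, by 2.3 kcal/mol. In electronic energy in the gas phase, the change from B3LYP-D3(BJ)/def2-SVP to B3LYP/6-31G(d)//B3LYP-D3(BJ)/def2-SVP moves the barrier, counted from the complex of the two partners, by 0.7 kcal/mol, which counts as about the same. In electronic energy in the gas phase, the change from B3LYP-D3(BJ)/def2-SVP to PBE0-D3(BJ)/def2-SVP//B3LYP-D3(BJ)/def2-SVP moves the barrier, counted from the complex of the two partners, by 1.0 kcal/mol, which counts as about the same. In electronic energy in the gas phase, the change from B3LYP-D3(BJ)/def2-SVP to ωB97X-D/6-311+G(d,p)//B3LYP-D3(BJ)/def2-SVP raises the barrier, counted from the complex of the two partners, by 1.5 kcal/mol. In electronic energy in the gas phase, the change from B3LYP-D3(BJ)/def2-SVP to ωB97M-V/def2-TZVP//B3LYP-D3(BJ)/def2-SVP moves the barrier, counted from the complex of the two partners, by 0.5 kcal/mol, which counts as about the same.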